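How close does a forecast made from the bare structures come to the calculation for this elimination?

Let us begin with what the forecaster could see, and what it could not. The forecaster had the structures and the list of bonds that change. Every number of the calculation stayed hidden from it. Here is the drawing that lay in front of it: `O=C[CH2:9][C@H:3](c1ccco1)[O:5][CH:8]=[O:7]>>O=C/[CH:9]=[CH:3]\c1ccco1.[O:5]=[CH:8][OH:7]`.

Read that drawing atom by atom, as anyone can. C9 carries H9 and is joined to the aldehyde carbon. Its neighbour C3 carries the furan ring and the ester oxygen O5. O5 is joined to C8, and C8 has a double bond to O7. Three drawn bonds form or break: H9-O7 forms, H9-C9 breaks and C3-O5 breaks. Around them, C9-C3 rises to a double bond, O5-C8 rises to a double bond and C8-O7 drops to a single bond. The two products are the enal `O=C/C=C\c1ccco1` and formic acid `O=CO`.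

As drawn, from left to right, this step is an ester pyrolysis (syn elimination of an acid from a carboxylic or carbonic ester).

The forecaster pictured O7 taking H9 from C9 while O5 let go of C3 in one cyclic motion. The forecaster reasoned that the aldehyde group beside C9 would make H9 relatively acidic. It expected the furan ring on C3 to stabilize the partial positive charge as C3-O5 stretched. The forecaster concluded that both substituents would make this step easier than that of a plain alkyl formate. The forecaster reasoned that a furyl carbon would tolerate positive charge, and that the carbon-oxygen cleavage should run ahead of the proton transfer. The forecaster expected H9 to be shared about equally between C9 and O7. It judged that such a balance would put the transition state in the central region between reactant and products.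

Now we leave the forecast and open the calculation, taking one quantity after the other. The shape of the path comes first. The path has a single stage. At its transition state the reacting atoms form a ring of six atoms. Let us walk round that ring bond by bond, starting with the distances.

On the carbon-oxygen side, the calculation shows C3-O5 at 1.47 Å at the reactant end of the path and then C3-O5 at 2.08 Å at the transition state. The forecast of 2.05 Å for C3-O5 came out 0.03 Å too short, which counts as a hit. On the side that H9 leaves, the optimised structures have H9-C9 at 1.10 Å at the reactant end of the path and then H9-C9 at 1.27 Å at the transition state. On the side that H9 reaches, the path ends with H9-O7 at 0.98 Å at the product end of the path, and on its way it passes through H9-O7 at 1.37 Å at the transition state. Concerning that distance, the forecast of 1.35 Å for H9-O7 came out 0.02 Å too short, which counts as a hit. One torsion completes the geometry: the optimised structure has an angle H9-C9-C3-O5 of -18° at the transition state.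

Distances alone leave the look of the transition state open, so we turn to the electrons. By bond order is meant the Wiberg bond order in the IAO basis, by charge the IAO charge, at B3LYP-D3(BJ)/def2-SVP. The three drawn changes appear as H9-O7 with a bond order of 0.31 at the transition state, H9-C9 with a bond order of 0.51 and C3-O5 with a bond order of 0.31. H9 is thus held more by C9 than by O7, whereas the forecaster had expected about equal sharing. The two bonds on their way out can be set side by side: the bond order of C3-O5 at the transition state, 0.31, is smaller than that of H9-C9, 0.51. Beyond these, the ring has C9-C3 with a bond order of 1.20 at the transition state, O5-C8 with a bond order of 1.48 and C8-O7 with a bond order of 1.48.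

Charges make sense here only as pairs, one atom at two points. The path opens with a charge of 0.16 e on H9 at the reactant end of the path and comes to a charge of 0.27 e on H9 at the transition state. The second pair is a charge of -0.35 e on O5 at the reactant end of the path and a charge of -0.48 e on O5 at the transition state.

How far has each bond come? H9-O7 has covered 39% of the way to its product bond order, H9-C9 has covered 45% of the way to its product bond order and C3-O5 has covered 65% of the way to its product bond order. The three forming and breaking bonds have made 50% of their change in bond order on average, and the structure has a synchronicity of 0.85 at the transition state. The blind forecast that the transition state would be central holds: the transition state is central.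

That leaves the energy of the step, and the two ends of the path come before the climb. The setting, unless another is named: free energy (harmonic, 1 atm), ωB97M-V/def2-TZVP//B3LYP-D3(BJ)/def2-SVP, the gas phase, with a barrier measured from the reactant at its lowest located minimum. For the two ends, the calculation gives a reaction energy of 0.4 kcal/mol in free energy (harmonic, 1 atm) between the separate, relaxed molecules of the two sides at ωB97M-V/def2-TZVP//B3LYP-D3(BJ)/def2-SVP in the gas phase. Next comes the climb itself. On the geometries optimised at B3LYP-D3(BJ)/def2-SVP, the saddle point's and those of the minima on both sides, the barrier in free energy (harmonic, 1 atm) above the reactant at its lowest located minimum in the gas phase comes to 33.2 kcal/mol at B3LYP-D3(BJ)/def2-SVP, 46.7 kcal/mol at M06-2X/6-31G(d), 36.2 kcal/mol at PBE0-D3(BJ)/def2-SVP, 39.0 kcal/mol at ωB97X-D/6-311+G(d,p) and 41.6 kcal/mol at ωB97M-V/def2-TZVP. The blind forecast of 37.0 kcal/mol for the barrier in free energy (harmonic, 1 atm) above the reactant at its lowest located minimum at ωB97M-V/def2-TZVP//B3LYP-D3(BJ)/def2-SVP in the gas phase came out 4.6 kcal/mol too low.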